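Student: For `[CH2:4]=[S+:6][O-:3].CCOC(=O)[C:8]#[CH:5]>>CCOC(=O)[C:8]1=[CH:5][CH2:4][S:6][O:3]1`, what exactly is "the barrier"?

Tutor: Start with the bonds. Two bonds form, C4-C5 and O3-C8. C4-S6 drops to a single bond, and the triple bond C5-C8 ends as a double bond in the product. The ester group stays on C8, and that same carbon takes the new bond to O3. C5 keeps its hydrogen and takes the new bond to C4, the methylene end of the other partner. The product as drawn has a ring of five atoms: C8, C5, C4, S6 and O3.

As drawn, from left to right, this step is a 1,3-dipolar cycloaddition of a sulfine (a thiocarbonyl oxide) to an alkyne.

Now to your question, which is really three questions. From which point is the climb counted? How far does the number move when the level of theory changes? And how far does it move when the medium changes?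

For a reference case, the level is ωB97M-V/def2-TZVP//B3LYP-D3(BJ)/def2-SVP in the gas phase and the energies are given in electronic energy, unless something else is named; a barrier is counted from the separated molecules. The calculation gives this step a 19.0 kcal/mol barrier in electronic energy above the separated molecules at ωB97M-V/def2-TZVP//B3LYP-D3(BJ)/def2-SVP in the gas phase.

Start the count elsewhere and the step shows a 23.7 kcal/mol barrier in electronic energy above the complex of the two partners at ωB97M-V/def2-TZVP//B3LYP-D3(BJ)/def2-SVP in the gas phase.

Let us now compare the two zeros at the level used for the geometries. Counted from the complex of the two partners the barrier in electronic energy at B3LYP-D3(BJ)/def2-SVP in the gas phase is 8.1 kcal/mol higher than counted from the separated molecules. Keep basis-set superposition in mind: with a double-zeta basis, partners that sit close use each other's basis functions, so the complex and the saddle point both come out a few kcal/mol too low relative to the separated molecules.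

Next, hold the structures fixed and change the level of theory. With the saddle point and the minima on both sides kept as optimised at B3LYP-D3(BJ)/def2-SVP, the barrier in electronic energy above the separated molecules in the gas phase comes to 8.0 kcal/mol at B3LYP-D3(BJ)/def2-SVP, 7.6 kcal/mol at B3LYP-D3(BJ)/6-31G(d), 15.8 kcal/mol at ωB97X-D/6-311+G(d,p) and 19.0 kcal/mol at ωB97M-V/def2-TZVP.

Two of these can also be read as shifts from the level of the geometries. Set against B3LYP-D3(BJ)/def2-SVP, B3LYP-D3(BJ)/6-31G(d)//B3LYP-D3(BJ)/def2-SVP moves the barrier, counted from the separated molecules, by 0.5 kcal/mol, which counts as about the same, both in electronic energy in the gas phase. Set against B3LYP-D3(BJ)/def2-SVP, ωB97X-D/6-311+G(d,p)//B3LYP-D3(BJ)/def2-SVP raises the barrier, counted from the separated molecules, by 7.7 kcal/mol, both in electronic energy in the gas phase.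

The medium comes last. Going from the gas phase to a conductor-like polarizable continuum model of acetonitrile at B3LYP-D3(BJ)/def2-SVP, in electronic energy, moves the barrier, counted from the separated molecules, by 0.9 kcal/mol, which counts as about the same, and going from the gas phase to the SMD (solvation model based on density) continuum model of acetonitrile at B3LYP-D3(BJ)/def2-SVP, in electronic energy, moves the barrier, counted from the separated molecules, by 0.5 kcal/mol, which counts as about the same. Going from the gas phase to a conductor-like polarizable continuum model of toluene at B3LYP-D3(BJ)/def2-SVP, in electronic energy, moves the barrier, counted from the separated molecules, by 0.6 kcal/mol, which counts as about the same, and going from the gas phase to the SMD (solvation model based on density) continuum model of toluene at B3LYP-D3(BJ)/def2-SVP, in electronic energy, moves the barrier, counted from the separated molecules, by 0.5 kcal/mol, which counts as about the same.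

Where does the step lead? The step has a -51.2 kcal/mol reaction energy in electronic energy between the minima at the two ends of the path at ωB97M-V/def2-TZVP//B3LYP-D3(BJ)/def2-SVP in the gas phase. The same path shows a -61.1 kcal/mol reaction energy in electronic energy between the minima at the two ends of the path at B3LYP-D3(BJ)/def2-SVP in the gas phase.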